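How far along its path does the saddle point of this sulfine and alkyne step lie, and does the step go with its class?

Begin with the ring of atoms in which the bonds change, and read it off the labelled reaction: `[CH2:8]=[S+:2][O-:3].C[C:6]#[C:5]c1cccc(C#N)c1>>C[C:6]1=[C:5](c2cccc(C#N)c2)[O:3][S:2][CH2:8]1`. The step drawn here, read from left to right, is a 1,3-dipolar cycloaddition of a sulfine (a thiocarbonyl oxide) to an alkyne.

The reacting atoms at the saddle point form a ring of five atoms: C8, S2 and O3 come from one molecule, C5 and C6 from the other. Take the two molecules one at a time, and look at what each atom carries.

The sulfine is `[CH2:8]=[S+:2][O-:3]`, a chain of three heavy atoms. C8 is a methylene end, with two hydrogens on it and a double bond to S2. S2 stands in the middle of the chain, bears the formal positive charge and has no group beyond its two neighbours. O3 is the other end of the chain and bears the formal negative charge.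

The alkyne is `C[C:6]#[C:5]c1cccc(C#N)c1`. C6 and C5 are the two carbons of its triple bond. C6 bears a methyl group. C5 bears a benzene ring, and that ring has a cyano group meta to the ring carbon joined to C5. The cyano group therefore stands on the ring, away from the reacting atoms, while the methyl group and the ring sit directly on them.

Now join the ends of the two molecules. C8 meets C6, the carbon with the methyl group, and the new bond C8-C6 forms. O3 meets C5, the carbon with the benzene ring, and the new bond O3-C5 forms. Those are the two bonds that form, and the drawn scheme has none that breaks outright. C8-S2 drops to a single bond. C6-C5, a triple bond as drawn, stands as a double bond in the product.

The product is `C[C:6]1=[C:5](c2cccc(C#N)c2)[O:3][S:2][CH2:8]1`. Read round its ring: C6, C5, O3, S2, C8 and back to C6, five atoms in all. C5 now holds the benzene ring and O3. C6 holds the methyl group and C8. C8 is a methylene group between C6 and S2, and S2 has single bonds to C8 and O3. Every atom of the drawn product is neutral.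

A bond's progress is the share made of its change in Wiberg bond order from end to end of the path; the energies, electronic, in the gas phase, at B3LYP-D3(BJ)/def2-SVP, count from the complex of the two partners. This step's barrier is 20.0 kcal/mol and its reaction energy -53.7 kcal/mol. The saddle point has C8-C6 at 2.06 Å (bond order 0.42) and O3-C5 at 2.52 Å (bond order 0.18). There the two forming bonds have come 29% of their way on the mean; in its class, 405 steps computed alike, the median is 30% and eight of ten lie between 28% and 31%: this step lies at the lower edge of that span, within a point of its end. These steps split at their median reaction energy, -57.5 kcal/mol: the more downhill half has its saddle points at a median of 29%, the other half at 30%: within a point of each other: in this class the two halves do not part; this step is of the less downhill half. Beside two other classes computed alike, from the most downhill on, each with its median reaction energy and the median of how far the bonds have come at its saddle points: this step's own class, 405 steps: -57.5 kcal/mol, 30%; 90 steps of the kind a [3,3]-sigmatropic rearrangement of an allylic imidate to an amide (the Overman type): -19.1 kcal/mol, 45%; 632 steps of the kind an electrocyclic ring opening of a cyclobutenone to a vinylketene: -1.5 kcal/mol, 59%. Eight of ten or more of the steps of this step's class keep within 2 points of its median; allow for as much on a next step of the class. Oxidised sulfur needs a larger basis than def2-SVP. With the geometries unchanged, a better level, ωB97M-V/def2-TZVP, gives this step a barrier of 27.3 kcal/mol and a reaction energy of -45.2 kcal/mol. At ωB97M-V/def2-TZVP the median reaction energy for this step's class would be about -50 kcal/mol in place of -57.5 kcal/mol.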